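`Brc1ccc(/[CH:1]=[CH:4]\[CH2:2][O:9][C:6]#[N:5])cc1>>Brc1ccc([C@@H:1]([N:5]=[C:6]=[O:9])[CH:4]=[CH2:2])cc1`

`C1CCC(/[CH:1]=[CH:4]\[CH2:2][O:9][C:6]#[N:5])C1>>C1CCC([C@@H:1]([N:5]=[C:6]=[O:9])[CH:4]=[CH2:2])C1`

Read from left to right, both reactions drawn here are of one class: each is a [3,3]-sigmatropic rearrangement of an allylic cyanate or thiocyanate to an isocyanate or isothiocyanate.

The single change between the two structures is the group on C1: the 4-bromophenyl member has there a benzene ring with bromine para to C1, and the cyclopentyl member a saturated ring of five carbons. The remaining skeleton is the same in each reactant. C1 is joined by a double bond to C4, C4 by a single bond to the methylene carbon C2, C2 to O9, and O9 to C6, the carbon of the cyano group, whose nitrogen is N5. In both reactions the new bond N5-C1 forms and O9-C2 breaks. Along the chain between these two bonds, C4-C1 drops to a single bond, C2-C4 rises to a double bond, C6-O9 rises to a double bond, and N5-C6 drops from triple to double. The changed group thereby stands directly on an atom that gains a bond. Each product is an isocyanate: N5 is bonded to C1 and doubly to C6, and C6 doubly to O9. C1 carries a hydrogen, the changed group, N5 and C4, and C4 and C2 form a terminal vinyl group.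

Either member's barrier starts from the reactant at its lowest located minimum; two barriers that lie 1.0 kcal/mol or less apart count as too close to call; the level B3LYP-D3(BJ)/def2-SVP and the gas phase hold for every barrier here; no structure is optimised anew for the other kind of energy: geometries and harmonic frequencies are those of B3LYP-D3(BJ)/def2-SVP; a free energy here means 298.15 K and an ideal gas at 1 atm for every molecule.

In electronic energy one finds a barrier of 14.5 kcal/mol for the 4-bromophenyl member and of 15.0 kcal/mol for the cyclopentyl member; at 0.5 kcal/mol apart the two are too close to call.

The 4-bromophenyl member's barrier stands at 13.9 kcal/mol and the cyclopentyl member's at 15.3 kcal/mol in free energy: the 4-bromophenyl member has the lower one, by 1.4 kcal/mol.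

Between electronic energy and free energy the two barriers move by -0.6 kcal/mol (the 4-bromophenyl member) and +0.3 kcal/mol (the cyclopentyl member); with its sign, as the cyclopentyl member's barrier less the 4-bromophenyl member's, the gap reads +0.5 kcal/mol and then +1.4 kcal/mol: a move of 0.9 kcal/mol.

Taking the counted pairs of the class together, 206 pairs of 148 reactions, 0.6 kcal/mol is the median size of a barrier's move and 0.4 kcal/mol that of a gap's; eight of ten gaps move by 1.1 kcal/mol or less; 141 of the pairs have a gap that is called in electronic energy: in free energy the order is kept in 125 of these, turned round in none and too close to call in 16; this pair is one of those counted.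

Turning to a further pair of the class, what the gap is in electronic energy serves as the estimate in free energy, and 1.1 kcal/mol is what eight of ten keep within; a single barrier moves further, though by less than twice as much: 0.6 kcal/mol in the median against 0.4 kcal/mol; what is counted is how the change of the kind of energy carries through a pair, not the error of the harmonic treatment.

With 0.9 kcal/mol, the move of this pair's gap lies within the 1.1 kcal/mol that eight of ten keep; and an order that cannot be called in electronic energy is called in free energy: the lower barrier is the 4-bromophenyl member's.

How often such an estimate holds was counted on some computed cases of the class; for further cases it may hold less often.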